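The forecaster saw the structures, the bonds that change, the level and the medium, and it saw no number of the calculation. The step in front of it was this: `C[CH:9]([CH3:2])[S@@:8](C)=[N:6]C(=O)c1ccco1>>C[CH:9]=[CH2:2].C[S:8][NH:6]C(=O)c1ccco1`. The step drawn here, read from left to right, is a syn elimination of a sulfilimine over five centres, the nitrogen taking the beta hydrogen, giving an alkene and a sulfenamide.

What can anyone read off this drawing? On the left, C9 carries a methyl group, the carbon C2 and the sulfur S8. C2 holds H2 among its hydrogens. S8 bears a further methyl group and a double bond to N6, and N6 carries an acyl group built on a furan ring. On the right stand an alkene, with C2 and C9 doubly bound, and a sulfenamide, with the former H2 on N6, the S8-N6 bond now single and S8 still holding its methyl group. Three changes are drawn: H2-C2 breaks, C9-S8 breaks, H2-N6 forms. The drawing stays silent on the things that have to be known: how long the changing bonds are at the top of the pass, where that top stands between the two sides, and how high it is.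

The forecaster pictured N6 acting as an internal base on H2. It reasoned that the acyl group should weaken that base and push the barrier up somewhat. The forecaster argued that the methyl group on C9 should give some help to the partial double bond. It assumed a less polar transition state, which the gas phase should favour. The forecaster judged that a cyclic elimination of this kind should go on gentle heating. For the geometry, the forecaster expected a central transition state. It reasoned that the hydrogen transfer should be well on its way. The forecaster expected the weaker, softer C9-S8 bond to stretch a great deal and to trail in fractional terms.

Now for the evidence, one question at a time. Is this a single passage between the two sides? The calculation locates a saddle point with a single imaginary frequency of 671i cm-1, and the path has a single stage. Which motions make up that mode? Of the stretching of the three forming and breaking bonds in the imaginary mode, H2-N6 makes up 59%, and of the stretching of the three forming and breaking bonds in the imaginary mode, H2-C2 makes up 38%. Of the stretching of the three forming and breaking bonds in the imaginary mode, C9-S8 makes up 3%.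

How far does the carbon-hydrogen distance stretch? The computed path has H2-C2 at 1.10 Å at the reactant end of the path and H2-C2 at 1.26 Å at the transition state. On this distance, the forecast of 1.36 Å for H2-C2 came out 0.10 Å too long, which counts as a hit.

And the carbon-sulfur distance? The optimised structures have C9-S8 at 1.85 Å at the reactant end of the path and C9-S8 at 2.46 Å at the transition state. The forecast of 2.32 Å for C9-S8 came out 0.14 Å too short, which counts as a hit.

What of the nitrogen side? In the calculation there is H2-N6 at 1.45 Å, and then H2-N6 at 1.02 Å at the product end of the path.

Distances alone leave a question open, and a second yardstick is needed. By bond order is meant the Wiberg bond order in the IAO basis, by charge the IAO charge, at B3LYP-D3(BJ)/def2-SVP. The saddle point holds H2-C2 with a bond order of 0.56 at the transition state, C9-S8 with a bond order of 0.43 and H2-N6 with a bond order of 0.33, along with C2-C9 with a bond order of 1.32. Set against both ends of the path, H2-N6 has covered 37% of the way to its product bond order, H2-C2 has covered 41% of the way to its product bond order and C9-S8 has covered 54% of the way to its product bond order. The forecaster's guess that C9-S8 would trail does not hold: by this measure it leads. H2-C2 and H2-N6 are about equally far along at the transition state, and along the path H2-C2 and H2-N6 change together. The three forming and breaking bonds have made 44% of their change in bond order on average at the transition state, and the structure has a synchronicity of 0.89 at the transition state. As for the place of the transition state along the path, the blind forecast that the transition state would be central holds: the transition state is central.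

Does the sulfur atom carry a different charge at the top? The calculation has S8 with a charge of 0.86 e at the reactant end of the path and S8 with a charge of 0.51 e at the transition state. The nitrogen atom needs the same check, and there the values are N6 with a charge of -0.68 e at the reactant end of the path and N6 with a charge of -0.55 e at the transition state.

One question remains, and it is about energy. Here the level is ωB97M-V/def2-TZVP//B3LYP-D3(BJ)/def2-SVP in the gas phase, energies are told in free energy (harmonic, 1 atm) and a barrier is measured from the reactant at its lowest located minimum, save where something else is named. What is the balance of the whole step? It comes to a reaction energy of -13.3 kcal/mol at ωB97M-V/def2-TZVP//B3LYP-D3(BJ)/def2-SVP in the gas phase, in free energy (harmonic, 1 atm), between the separate, relaxed molecules of the two sides. And how high is the climb? Level after level on the same structures (the saddle point and the minima on both sides, from B3LYP-D3(BJ)/def2-SVP), the barrier in free energy (harmonic, 1 atm) above the reactant at its lowest located minimum in the gas phase reads 18.5 kcal/mol at B3LYP-D3(BJ)/def2-SVP, 23.7 kcal/mol at B3LYP-D3(BJ)/def2-TZVP, 26.0 kcal/mol at ωB97X-D/6-311+G(d,p), 29.1 kcal/mol at ωB97X-D/def2-TZVP and 30.5 kcal/mol at ωB97M-V/def2-TZVP. The blind forecast of 27.0 kcal/mol for the barrier in free energy (harmonic, 1 atm) above the reactant at its lowest located minimum at ωB97M-V/def2-TZVP//B3LYP-D3(BJ)/def2-SVP in the gas phase came out 3.5 kcal/mol too low.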